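`FC(F)(F)[C:8]([CH:9]=[CH2:3])=[CH2:5].O=C1OCC[C:1]1=[CH2:7]>>O=C1OCC[C@@:1]12[CH2:5][C:8](C(F)(F)F)=[CH:9][CH2:3][CH2:7]2`

`C[C:8]([CH:9]=[CH2:3])=[CH2:5].O=C1OCC[C:1]1=[CH2:7]>>C[C:8]1=[CH:9][CH2:3][CH2:7][C@@:1]2(CCOC2=O)[CH2:5]1`

The two reactions drawn here belong to one class: read from left to right, each is a Diels-Alder reaction.

Both the trifluoromethyl member and the methyl member use the same dienophile, a five-membered lactone. Its ring holds a carbonyl carbon, the ring oxygen, two methylene groups and C1. C1 stands next to the carbonyl carbon and carries an exocyclic methylene end, C7, through the double bond C7-C1. Each member pairs this molecule with a substituted butadiene whose four-carbon chain runs C5, C8, C9, C3, with the double bonds C8-C5 and C3-C9 joined by the single bond C9-C8. In both reactions two new bonds form: C3-C7 joins one end of the diene to the methylene end, and C5-C1 joins the other end of the diene to the ring carbon. No bond breaks. C7-C1, C3-C9 and C8-C5 each drop to a single bond, and C9-C8 rises to a double bond. The one change lies on C8: the trifluoromethyl member has a trifluoromethyl group there, the methyl member a methyl group. C8 is an inner carbon of the diene. It forms no new bond itself, and it stands directly next to C5, an atom that gains a new bond. Each product holds a new six-membered ring of C1, C5, C8, C9, C3 and C7, a cyclohexene with its double bond at C9-C8. C1 belongs to this ring and to the lactone, so each product is a spiro compound, and the group on C8 stays on that alkene carbon.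

Both members' barriers are counted from the separated molecules; at 1.0 kcal/mol or less a gap counts as too close to call; no structure is optimised anew in the solvent model: the geometries are the gas-phase ones; the barriers are told in electronic energy, all of them at B3LYP-D3(BJ)/def2-SVP. The members are compared by their endo transition states, and the exo ones are left out.

The trifluoromethyl member's barrier stands at 10.2 kcal/mol and the methyl member's at 10.4 kcal/mol in the gas phase; at 0.2 kcal/mol apart the two are too close to call.

In a conductor-like polarizable continuum model of acetonitrile one finds a barrier of 8.7 kcal/mol for the trifluoromethyl member and of 10.8 kcal/mol for the methyl member; the trifluoromethyl member's is the lower by 2.1 kcal/mol.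

The change from the gas phase to the conductor-like model of acetonitrile moves the trifluoromethyl member's barrier by -1.5 kcal/mol and the methyl member's by +0.4 kcal/mol; the gap between the two, counted as the methyl member's barrier less the trifluoromethyl member's, changes from +0.2 kcal/mol to +2.1 kcal/mol, by 1.9 kcal/mol.

With 3,459 pairs of 3,704 reactions of this class counted, a barrier's move has a median size of 0.8 kcal/mol, a gap's move one of 0.4 kcal/mol, and eight of ten gaps move by no more than 1.0 kcal/mol; of the 2,014 pairs whose gap is called in the gas phase, the order is kept in the conductor-like model of acetonitrile by 1,714, turned round by 3 and too close to call for 297; this pair is among those counted.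

Where a further pair of the class comes in, the gap in the conductor-like model of acetonitrile is estimated as the gap in the gas phase, plus or minus 1.0 kcal/mol in eight cases of ten; a barrier by itself moves by 0.8 kcal/mol in the median, at least twice as far as a gap (0.4 kcal/mol); these numbers leave aside how near the continuum model comes to the truth.

Worked on this pair: a move of 1.9 kcal/mol, beyond the 1.0 kcal/mol that eight of ten keep; in the gas phase the two are too close to call; in the conductor-like model of acetonitrile the trifluoromethyl member has the lower barrier.

How often such an estimate holds was counted on some computed cases of the class; for further cases it may hold less often.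

On the same geometries the more reliable ωB97M-V/def2-TZVP gives gas-phase barriers of 17.3 kcal/mol for the trifluoromethyl member and 18.0 kcal/mol for the methyl member.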